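`O=C(C(F)(F)F)/[CH:7]=[S+:6]/[O-:5].CCOC(=O)C[C:4]#[CH:2]`

The bonds that have to be made are C7-C4 and O5-C2, in `O=C(C(F)(F)F)/[CH:7]=[S+:6]/[O-:5].CCOC(=O)C[C:4]#[CH:2]>>CCOC(=O)C[C:4]1=[CH:2][O:5][S:6][C@@H:7]1C(=O)C(F)(F)F`. Nothing has to be broken outright. C7-S6 drops to a single bond, and the triple bond C4-C2 is drawn double in the product. The new ring has five members: C7, S6, O5, C2 and C4.

As drawn, from left to right, this step is a 1,3-dipolar cycloaddition of a sulfine (a thiocarbonyl oxide) to an alkyne. This sulfine has two forms, and this step starts from the one with the larger group on carbon across from the oxygen; its barrier and reaction energy count from that form alone.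

Before anyone quotes a barrier for this step, what has to be known? Which kind of energy is meant, and from which zero is the height counted? Does the number move when either choice changes?

A number needs its terms named: here the level is ωB97M-V/def2-TZVP//B3LYP-D3(BJ)/def2-SVP in the gas phase, energies are told in electronic energy and a barrier is measured from the separated molecules, save where something else is named. The starting figure for this step is a 19.8 kcal/mol barrier at ωB97M-V/def2-TZVP//B3LYP-D3(BJ)/def2-SVP in the gas phase, in electronic energy, above the separated molecules.

A sceptic asks next what the vibrations of the molecules do to that figure. With zero-point energy counted, the step shows a 21.3 kcal/mol barrier at ωB97M-V/def2-TZVP//B3LYP-D3(BJ)/def2-SVP in the gas phase, in electronic energy with zero-point energy, above the separated molecules. The enthalpy of activation is the difference in enthalpy between the saddle point and the starting point of the count, at constant pressure. Does the thermal correction move the number? In enthalpy the step shows a 20.4 kcal/mol barrier at ωB97M-V/def2-TZVP//B3LYP-D3(BJ)/def2-SVP in the gas phase, in enthalpy, above the separated molecules.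

Free energy is the next kind to ask about. In the harmonic treatment, the calculation assigns the step a 36.8 kcal/mol barrier at ωB97M-V/def2-TZVP//B3LYP-D3(BJ)/def2-SVP in the gas phase, in free energy (harmonic, 1 atm), above the separated molecules. Do the low modes need care? Handled after Grimme, they give a 36.8 kcal/mol barrier at ωB97M-V/def2-TZVP//B3LYP-D3(BJ)/def2-SVP in the gas phase, in free energy (low modes after Grimme, 1 atm), above the separated molecules. Does the standard state count as well? With that treatment and the other standard state, the step carries a 34.9 kcal/mol barrier at ωB97M-V/def2-TZVP//B3LYP-D3(BJ)/def2-SVP in the gas phase, in free energy (low modes after Grimme, 1 M), above the separated molecules.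

Every figure so far starts from the separated molecules. Is that the right zero? The two partners also form a complex at the reactant end of the path, a minimum of its own. Counted from that complex, the electronic figure is a 28.3 kcal/mol barrier at ωB97M-V/def2-TZVP//B3LYP-D3(BJ)/def2-SVP in the gas phase, in electronic energy, above the complex of the two partners. In free energy, from the same zero, the step shows a 30.0 kcal/mol barrier at ωB97M-V/def2-TZVP//B3LYP-D3(BJ)/def2-SVP in the gas phase, in free energy (low modes after Grimme, 1 M), above the complex of the two partners.

How far apart do the two zeros lie? Counted from the complex of the two partners the barrier in electronic energy at B3LYP-D3(BJ)/def2-SVP in the gas phase is 13.6 kcal/mol higher than counted from the separated molecules. One caution: in a basis of this size each partner borrows the other's basis functions once the two are close, which lowers the complex and the transition state by a few kcal/mol against the separated molecules (basis-set superposition).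

Where does the step lead? The step shows a -53.4 kcal/mol reaction energy at B3LYP-D3(BJ)/def2-SVP in the gas phase, in electronic energy, between the minima at the two ends of the path. The path shows a -46.5 kcal/mol reaction energy at ωB97M-V/def2-TZVP//B3LYP-D3(BJ)/def2-SVP in the gas phase, in electronic energy, between the minima at the two ends of the path.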